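Question: what happens to the ring of this molecule in this step, and what barrier does the step have? The bonds change in a five-membered ring: `C=[C:4]1O[N:2]=[C:6](N)[N:5]1C>>C=[C:4]1O[N:2]1/[C:6](N)=[N:5]/C`. A carbon-nitrogen bond forms, a carbon-nitrogen bond breaks, a carbon-nitrogen single bond becomes a double bond and a carbon-nitrogen double bond becomes a single bond: this step and the other members of its class, steps that start from one molecule, taken from a public data set and computed anew, share this pattern of bonds. The sorting looks at the changing bonds and at which of them share an atom, at nothing beyond in the molecule; the members hold up to 9 non-hydrogen atoms.

In the reactant, the ring runs from C4 through the ring oxygen to N2, on to C6 and N5, and back to C4. C4 carries an exocyclic methylene group besides its bonds to the ring oxygen and N5. N2 and C6 share the one double bond of the ring. C6 bears an amino group, and N5 bears a methyl group. C4 and N2 are both bonded to the ring oxygen, and C4-N2 forms between them. N5-C4 breaks. N5-C6 rises to a double bond, and C6-N2 drops to a single bond. At the saddle point, C4, N2, C6 and N5 make up the ring of four reacting atoms. New in the product is a three-membered ring of C4, the oxygen and N2. N2 now bears C6 outside that ring, and C6 carries its amino group and a double bond to N5.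

Both barriers count from the minimum at the reactant end of the path, at B3LYP-D3(BJ)/def2-SVP in the gas phase, with geometries and harmonic frequencies of that level; in this class one molecule passes through the saddle point. No vibration is ever at rest; what all of them keep at absolute zero is the zero-point energy, and its change enters the barrier. For this step the calculation gives 82.3 kcal/mol in electronic energy and 78.9 kcal/mol with zero-point energy: its correction is -3.4 kcal/mol. Counted over 76 of the class's steps, the correction has a median of -2.2 kcal/mol; the middle four fifths reach from -3.1 kcal/mol to -1.5 kcal/mol; the step told here lies under that range. To estimate a further step of this class, take 2.2 kcal/mol off its electronic barrier and expect to be within 0.9 kcal/mol, as for at least four in five counted steps. Here: 82.3 kcal/mol less 2.2 kcal/mol leaves 80.1 kcal/mol, against 78.9 kcal/mol computed: 1.2 kcal/mol apart, outside the margin.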